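`N#C[C:5]1=[C:3](C#N)[C@@:6]2(c3ccoc3)[CH:9]=[CH:8][C@@H:2]1[CH2:7][CH2:10]2`

I start with what is drawn. The skeleton has two bridgeheads, C2 and C6. C6 carries a furan ring, and C2 carries a hydrogen. C3 stands next to C6, and C5 stands next to C2. Each of these two carbons bears a cyano group, and they share a double bond. A second double bond joins C8 and C9. The third bridge is two methylene carbons, C7 and C10.

Here is the reaction as drawn: `N#C[C:5]1=[C:3](C#N)[C@@:6]2(c3ccoc3)[CH:9]=[CH:8][C@@H:2]1[CH2:7][CH2:10]2>>N#C[c:5]1[c:3](C#N)[c:6](-c2ccoc2)[cH:9][cH:8][cH:2]1.[CH2:7]=[CH2:10]`.

The step drawn here, read from left to right, is a retro-Diels-Alder loss of an alkene from a bicyclooctadiene to an arene.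

Two bonds must break, C6-C10 and C2-C7. C7-C10 rises to a double bond, and the alkene leaves. The ring that remains is the arene, still carrying the furan ring and both cyano groups.

So I have my structures. How high is the barrier? And does that question have one answer, or a different one for each kind of energy? I will take the kinds one at a time.

I fix the convention now: barriers are counted from the reactant at its lowest located minimum; unless something else is named they are given in electronic energy, in the gas phase, at ωB97M-V/def2-TZVP//B3LYP-D3(BJ)/def2-SVP.

I begin with the plain electronic energy. For this saddle point the calculation finds a barrier in electronic energy above the reactant at its lowest located minimum at ωB97M-V/def2-TZVP//B3LYP-D3(BJ)/def2-SVP in the gas phase that comes to 34.8 kcal/mol.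

Next comes the vibrational correction. Zero-point energy is the vibrational energy that a molecule keeps even in its lowest vibrational state. With that term included, I have a barrier in electronic energy with zero-point energy above the reactant at its lowest located minimum at ωB97M-V/def2-TZVP//B3LYP-D3(BJ)/def2-SVP in the gas phase that comes to 32.3 kcal/mol.

I move on to enthalpy. Here I write down a barrier in enthalpy above the reactant at its lowest located minimum at ωB97M-V/def2-TZVP//B3LYP-D3(BJ)/def2-SVP in the gas phase that comes to 32.6 kcal/mol.

Free energy is my next stop. With harmonic modes, the same saddle point has a barrier in free energy (harmonic, 1 atm) above the reactant at its lowest located minimum at ωB97M-V/def2-TZVP//B3LYP-D3(BJ)/def2-SVP in the gas phase that comes to 32.0 kcal/mol.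

What about the treatment of low modes? The Grimme treatment gives a barrier in free energy (low modes after Grimme, 1 atm) above the reactant at its lowest located minimum at ωB97M-V/def2-TZVP//B3LYP-D3(BJ)/def2-SVP in the gas phase that comes to 31.9 kcal/mol.

One choice remains, the standard state. With harmonic modes, I now note a barrier in free energy (harmonic, 1 M) above the reactant at its lowest located minimum at ωB97M-V/def2-TZVP//B3LYP-D3(BJ)/def2-SVP in the gas phase that comes to 32.0 kcal/mol. With the Grimme treatment, the entry is a barrier in free energy (low modes after Grimme, 1 M) above the reactant at its lowest located minimum at ωB97M-V/def2-TZVP//B3LYP-D3(BJ)/def2-SVP in the gas phase that comes to 31.9 kcal/mol.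

Now I turn to where the step leads.

The step shows a -2.2 kcal/mol reaction energy in electronic energy between the minima at the two ends of the path at ωB97M-V/def2-TZVP//B3LYP-D3(BJ)/def2-SVP in the gas phase.

The path has a -7.6 kcal/mol reaction energy in electronic energy between the minima at the two ends of the path at B3LYP-D3(BJ)/def2-SVP in the gas phase.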